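`C/[N:4]=[CH:2]/[CH:6]=[C:5](/Cl)[CH3:7]>>C[NH:4]/[CH:2]=[CH:6]\[C:5](Cl)=[CH2:7]`

`C/[N:4]=[CH:2]/[CH:6]=[C:5](/[N+](=O)[O-])[CH3:7]>>C[NH:4]/[CH:2]=[CH:6]\[C:5]([N+](=O)[O-])=[CH2:7]`

As drawn, from left to right, either reaction is a [1,5] sigmatropic shift of hydrogen from a methyl group, cis to the imine carbon and facing the lone pair of nitrogen, to the nitrogen of a 1-azadiene, giving a dienamine.

The two structures differ at one position: C5 carries a chlorine atom in the chloro member and a nitro group, attached through its nitrogen, in the nitro member. In each reactant, N4 bears a methyl group and is double-bonded to C2; C2 is bonded to C6, and C6 is double-bonded to C5, which also holds the methyl carbon C7. In both members, H7-N4 forms and H7-C7 breaks. C7-C5 rises to a double bond, as does C6-C2, while C5-C6 and C2-N4 each drop to a single bond. C5 lies in neither H7-N4 nor H7-C7, and it is directly bonded to C7. Each product carries the former H7 on N4, which keeps its methyl group, and ends in a methylene carbon, C7, on C5, with the chlorine atom or the nitro group still on C5.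

The zero of both barriers is the reactant at its lowest located minimum; no lower barrier is named where the two lie within 1.0 kcal/mol; every barrier below is computed at B3LYP-D3(BJ)/def2-SVP in the gas phase; one set of geometries, from B3LYP-D3(BJ)/def2-SVP, serves both kinds of energy, and the harmonic frequencies come from there too; the free energies are for 298.15 K, each molecule taken as an ideal gas at 1 atm.

In electronic energy, the chloro member has a barrier of 25.1 kcal/mol and the nitro member one of 26.5 kcal/mol; the chloro member's is the lower by 1.4 kcal/mol.

In free energy the barrier is 22.9 kcal/mol for the chloro member and 24.3 kcal/mol for the nitro member, a gap of 1.4 kcal/mol with the chloro member as the lower.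

The barriers move by -2.2 kcal/mol for the chloro member and by -2.2 kcal/mol for the nitro member between electronic energy and free energy; the gap, the nitro member's barrier less the chloro member's, stays at +1.4 kcal/mol: unchanged to the tenth.

Over 97 counted pairs, made of 87 reactions of this class, the median size of a barrier's move is 1.8 kcal/mol, that of a gap's move 0.3 kcal/mol; 0.7 kcal/mol or less is the move of eight gaps in ten; where the gap is called in electronic energy, in 61 pairs, the order holds in free energy in 59, turns in none and is too close to call in 2; the count takes in this pair too.

With a further pair of the class in view, carry the gap over from electronic energy to free energy unchanged and allow 0.7 kcal/mol, which covers eight cases of ten; a barrier by itself moves by 1.8 kcal/mol in the median, at least twice as far as a gap (0.3 kcal/mol); these numbers leave aside how near the harmonic treatment comes to the truth.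

Here the gap moves by 0.0 kcal/mol, which is within the allowance of 0.7 kcal/mol; the chloro member has the lower barrier in electronic energy and in free energy alike: the order holds.

How often such an estimate holds was counted on some computed cases of the class; for further cases it may hold less often.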